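Start with what the drawings show. The diene `CO[c:3]1[cH:5][cH:7][cH:2]o1` is a five-membered ring with one ring oxygen, and its two carbons next to that oxygen are C3 and C2. C3 carries a methoxy group; C2 carries only a hydrogen. C5 and C7 are the two remaining ring carbons, each with one hydrogen. The partner `C=CC(=O)[CH:9]=[CH2:6]` has a ketone carbonyl flanked by two vinyl groups, and just one of them takes part: C9 is the carbon attached to the carbonyl, C6 is the methylene end.

Written with labels, the step is `CO[c:3]1o[cH:2][cH:7][cH:5]1.C=CC(=O)[CH:9]=[CH2:6]>>C=CC(=O)[C@@H:9]1[C@H:2]2O[C@:3](OC)([CH:5]=[CH:7]2)[CH2:6]1`. Two new bonds form, C3-C6 and C2-C9. C3-C5 drops to a single bond, C7-C2 drops to a single bond, and C6-C9 drops to a single bond as well. C5-C7 rises to a double bond. The methoxy-bearing carbon is thus joined to the methylene end, while the hydrogen-bearing C2 is joined to the carbon next to the carbonyl. The product `C=CC(=O)[C@H:9]1[CH2:6][C@@:3]2(OC)[CH:5]=[CH:7][C@@H:2]1O2` keeps the ring oxygen as a bridge between C2 and C3, and the second vinyl group is untouched.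

At the saddle point the reacting atoms form a ring of six atoms, in the endo arrangement, with the reacting enone unit s-cis. That saddle point, and the minima on both sides of it, were optimised at B3LYP-D3(BJ)/def2-SVP in the gas phase; each further level is a single point on those geometries.

How high is the barrier, and what does the step give back? A word on conventions comes in here: unless something else is named, an energy here is an electronic energy at B3LYP-D3(BJ)/def2-SVP in the gas phase, and a barrier is counted from the separated molecules. For the climb the calculation finds an 11.7 kcal/mol barrier in electronic energy above the separated molecules at B3LYP-D3(BJ)/def2-SVP in the gas phase. Across the whole step it gives a reaction energy in electronic energy between the separate, relaxed molecules of the two sides at B3LYP-D3(BJ)/def2-SVP in the gas phase that comes to -13.1 kcal/mol.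

How much of that number belongs to the level chosen? Take the basis sets one after another. The next one in line yields a 10.9 kcal/mol barrier in electronic energy above the separated molecules at B3LYP-D3(BJ)/6-31G(d)//B3LYP-D3(BJ)/def2-SVP in the gas phase, and going from B3LYP-D3(BJ)/def2-SVP to B3LYP-D3(BJ)/6-31G(d)//B3LYP-D3(BJ)/def2-SVP, in electronic energy in the gas phase, moves the barrier, counted from the separated molecules, by 0.8 kcal/mol, which counts as about the same. The reaction energy is then a reaction energy in electronic energy between the separate, relaxed molecules of the two sides at B3LYP-D3(BJ)/6-31G(d)//B3LYP-D3(BJ)/def2-SVP in the gas phase that comes to -15.3 kcal/mol.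

With the triple-zeta basis the computed result is a 15.1 kcal/mol barrier in electronic energy above the separated molecules at B3LYP-D3(BJ)/def2-TZVP//B3LYP-D3(BJ)/def2-SVP in the gas phase. Set against the geometry's own level, going from B3LYP-D3(BJ)/def2-SVP to B3LYP-D3(BJ)/def2-TZVP//B3LYP-D3(BJ)/def2-SVP, in electronic energy in the gas phase, raises the barrier, counted from the separated molecules, by 3.4 kcal/mol. Alongside it stands a reaction energy in electronic energy between the separate, relaxed molecules of the two sides at B3LYP-D3(BJ)/def2-TZVP//B3LYP-D3(BJ)/def2-SVP in the gas phase that comes to -8.6 kcal/mol.

What does the remaining level give? Here the step has an 18.1 kcal/mol barrier in electronic energy above the separated molecules at ωB97X-D/def2-TZVP//B3LYP-D3(BJ)/def2-SVP in the gas phase, with a reaction energy in electronic energy between the separate, relaxed molecules of the two sides at ωB97X-D/def2-TZVP//B3LYP-D3(BJ)/def2-SVP in the gas phase that comes to -14.6 kcal/mol. As for the shift, going from B3LYP-D3(BJ)/def2-SVP to ωB97X-D/def2-TZVP//B3LYP-D3(BJ)/def2-SVP, in electronic energy in the gas phase, raises the barrier, counted from the separated molecules, by 6.4 kcal/mol.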